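Start with what sits on the reacting atoms as drawn. In the enol ether `CCO[C:8](C)=[CH2:5]`, C8 carries a methyl group and an ethoxy group, the latter attached through its oxygen. C5, at the other end of the double bond, is a methylene end with two hydrogens. The other molecule, `[CH:9]#[N+:3][NH-:6]`, is a chain of three heavy atoms: C9, N3 and N6. C9 carries one hydrogen and is triply bonded to N3. N3 is the central atom, carries no hydrogen and has the formal plus charge. N6 carries one hydrogen and has the formal minus charge. So hydrogen is the one substituent on either end of the chain, and every other group on the reacting atoms stands on C8.

What happens: the two ends of the chain attach to the two carbons of the double bond. C9-C8 forms and N6-C5 forms, so two new bonds close a ring in one step. In the same step, C9-N3 drops to a double bond and C8-C5 drops to a single bond. No bond breaks as drawn, and the formal charges on N3 and N6 are gone in the product.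

The product `CCO[C@@:8]1(C)[CH:9]=[N:3][NH:6][CH2:5]1` is a ring of five atoms, running C8, C9, N3, N6, C5 and back to C8. C8 is now a ring carbon that keeps the methyl group and the ethoxy group, and it is a stereocentre as drawn. C9 keeps its hydrogen and sits between C8 and N3, double-bonded to N3. N3 stays free of hydrogen. N6 keeps its hydrogen and links N3 to C5. C5 keeps both hydrogens as the ring methylene between N6 and C8.

As drawn, this reaction is a 1,3-dipolar cycloaddition of a nitrile imine to an alkene; a card of that class is counted over 33 such reactions that we have computed ourselves, each with a path that joins its two ends; all of them are computed here along the path that bonds the substituted carbon of the alkene to the carbon end of the dipole, and pair a nitrile imine with a 1,1-disubstituted alkene, allene, a doubly activated cyclic alkene or a doubly activated open-chain alkene. At ωB97M-V/def2-TZVP//B3LYP-D3(BJ)/def2-SVP in the gas phase, all energies are electronic; a barrier counts from the separated molecules. The card's barriers have a median of 7.8 kcal/mol; eight of ten lie between 3.4 kcal/mol and 11.7 kcal/mol. How far such an estimate carries, the members show: left out in turn and given the median of the others, they are missed by 3.2 kcal/mol on the mean; for 39% of them the estimate lies within two kcal/mol. Left out in its turn, this reaction is given 7.7 kcal/mol. Computed for this reaction itself, the barrier is 15.9 kcal/mol. Against the card's middle eight tenths this barrier lies over the span's upper end. The estimate came out 8.2 kcal/mol too low, a miss larger than the card's mean error of 3.2 kcal/mol. At the saddle point, for C9-C8 the card's middle eight tenths run from 2.29 Å to 2.45 Å, the card's estimate is 2.35 Å, the calculated length 2.21 Å; for N6-C5 the card's middle eight tenths run from 2.18 Å to 2.43 Å, the card's estimate is 2.36 Å, the calculated length 2.39 Å. By how far its bonds have changed, this is an early transition state.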